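In `CN(C)C(=O)[CH2:2][C:7](C)(C)[Se@:4](C)=[O:9]>>CN(C)C(=O)[CH:2]=[C:7](C)C.C[Se:4][OH:9]`, one bond has to be made, H2-O9, and two have to be broken, H2-C2 and C7-Se4. The step drawn here, read from left to right, is a selenoxide syn elimination. In the reactant `CN(C)C(=O)[CH2:2][C:7](C)(C)[Se@:4](C)=[O:9]`, the carbonyl carbon of a dimethylamide group is bonded to the methylene carbon C2, which carries H2 and a second hydrogen. C2 is bonded to C7, a quaternary carbon that bears two methyl groups and Se4. Se4 is drawn as a stereocentre and carries a methyl group and the doubly bonded oxygen O9. The atoms H2, C2, C7, Se4 and O9 stand in one chain, with H2 at one end and O9 at the other. H2 passes from C2 to O9, Se4 leaves C7, Se4-O9 drops to a single bond, and C2-C7 rises to a double bond. The products are the unsaturated amide `C[C:7](C)=[CH:2]C(=O)N(C)C`, in which C2 bears one hydrogen and C7 its two methyl groups, and `C[Se:4][OH:9]`, in which O9 bears the former H2 and Se4 bears a methyl group and O9. On geometries from B3LYP-D3(BJ)/def2-SVP throughout: electronic energies in the gas phase, with barriers from the reactant at its lowest located minimum. This step's barrier is 11.2 kcal/mol at B3LYP-D3(BJ)/def2-SVP and 18.9 kcal/mol at ωB97M-V/def2-TZVP: it moves by +7.7 kcal/mol. Over 151 steps of the class, computed alike, that change has a median of +7.8 kcal/mol; its middle eight tenths run from +6.2 kcal/mol to +9.4 kcal/mol: this step lies inside that span. Take what B3LYP-D3(BJ)/def2-SVP gives for the barrier of a next step computed alike, add the class's median, and the result estimates the ωB97M-V/def2-TZVP barrier within an allowance of 1.6 kcal/mol: eight of ten or more of the counted steps lay inside. Left as they are, this step's two barriers are 7.7 kcal/mol apart; after the median is added the sum, 19.0 kcal/mol, stands 0.1 kcal/mol away, within the allowance. This step is one of the 151 steps counted.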